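The bond to be broken in `O=C[C:3]1=[CH:7][C:2](=O)[C@@H:4]1F>>O=C/[C:3]([CH:7]=[C:2]=O)=[CH:4]\F` is C2-C4, the ring bond that joins the carbonyl carbon C2 to the fluorine-bearing carbon C4. The step drawn here, read from left to right, is an electrocyclic ring opening of a cyclobutenone to a vinylketene.

The reactant `O=C[C:3]1=[CH:7][C:2](=O)[C@@H:4]1F` is a four-membered carbocycle, with its ring atoms in the order C3, C7, C2 and C4. C7-C3 is the ring's one carbon-carbon double bond, and C2 carries the ketone oxygen through a carbon-oxygen double bond outside the ring. C3 bears a formyl group, and C7 bears a single hydrogen. C4 is the one saturated ring carbon: it bears fluorine and hydrogen, is bonded to C3 and C2 within the ring, and is a stereocentre drawn with one configuration.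

No new bond joins two atoms that are unbonded in the reactant; the changes lie in the bonds among these four carbons. C2-C4 breaks and the ring opens. C7-C3 drops to a single bond, C2-C7 rises to a double bond, and C3-C4 rises to a double bond. The formyl group stays on C3, the fluorine on C4 and the oxygen on C2.

The product `O=[C:2]=[CH:7]/[C:3](C=O)=[CH:4]/F` is open-chain. New in it is the ketene unit, in which C7 is doubly bonded to C2 and C2 to its oxygen, and the alkene C3-C4. The stereocentre at C4 is gone: this carbon is now an alkene carbon bearing fluorine and hydrogen, drawn with the fluorine cis to the formyl group across C3-C4.

On geometries from B3LYP-D3(BJ)/def2-SVP throughout: electronic energies in the gas phase, with barriers from the reactant at its lowest located minimum. At B3LYP/def2-SVP this step's barrier is 20.7 kcal/mol, at B3LYP-D3(BJ)/def2-SVP 20.4 kcal/mol: a move by -0.3 kcal/mol. In its class, 578 steps computed alike, the same change comes to -0.5 kcal/mol in the median and to between -1.3 kcal/mol and +0.1 kcal/mol in eight of ten: this step lies inside that span. A small median move, -0.5 kcal/mol: on a next step of this class computed alike allow for 0.8 kcal/mol around the barrier at B3LYP/def2-SVP with the median added: so near the sum came to the barrier at B3LYP-D3(BJ)/def2-SVP in eight of ten or more of these steps. For this step too the sum came within the allowance: 20.2 kcal/mol, 0.2 kcal/mol from its barrier at B3LYP-D3(BJ)/def2-SVP.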